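What happens along the step `C1COC([C:2]#[N+:8][S-:9])O1.CS[CH:6]=[CH2:3]>>CS[C@@H:6]1[S:9][N:8]=[C:2](C2OCCO2)[CH2:3]1`, and how high is its barrier? The forecaster saw the structures, the bonds that change, the level and the medium, while every number of the calculation stayed hidden from it. The step drawn here, read from left to right, is a 1,3-dipolar cycloaddition of a nitrile sulfide to an alkene. Partner A is `[S-:9][N+:8]#[C:2]C1OCCO1`, which bears C2, N8 and S9, and partner B is `[CH2:3]=[CH:6]SC`, which bears C3 and C6. In the drawn structures C2 bears the dioxolanyl group and is bonded to N8, which is bonded to S9. On the other side C6 bears the methylthio group, and C3 is the methylene end. Two bonds form, C2-C3 and S9-C6, while C2-N8 drops to a double bond and C3-C6 drops to a single bond.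

The forecaster reasoned that the methylthio group would make C3 the nucleophilic end of the alkene. It reasoned that the dioxolanyl group would sharpen the electrophilic character of C2, and it pictured C3 reaching toward C2 with that bond partly made. The forecaster expected the soft and diffuse sulfur end to keep S9-C6 long at the transition state. The forecaster judged the dipole in partner A to be weakly bound and high in energy, and it argued that the pairing with the alkene in the gas phase should keep the barrier down. The forecaster reasoned that making two sigma bonds from a pi bond and a dipole would release a great deal of energy, and it concluded that the transition state should be early.

Now the calculation, beginning with the geometry of the saddle point. The carbon end of the dipole has C2-C3 measuring 2.15 Å at the transition state. The forecast of 2.20 Å for C2-C3 was 0.05 Å too long, which counts as a hit. At the sulfur end the optimised structure has S9-C6 measuring 3.10 Å. The forecast of 2.60 Å for S9-C6 was 0.50 Å too short. In the finished ring the same two contacts appear as C2-C3 measuring 1.52 Å at the product end of the path and S9-C6 measuring 1.86 Å.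

How far have the bonds come at the saddle point? Bond orders are Wiberg bond orders in the IAO basis and charges are IAO charges, at B3LYP-D3(BJ)/def2-SVP. The two forming bonds show C2-C3 with a bond order of 0.31 at the transition state and S9-C6 with a bond order of 0.17. The bonds already present in the partners show C2-N8 with a bond order of 2.19 and C3-C6 with a bond order of 1.61. Counted as progress, C2-C3 has made 32% of its change in bond order, and S9-C6 has made 18% of its change in bond order. On average the two forming bonds stand at 25% of their change in bond order. The blind forecast that the transition state would be early holds: the transition state is early. The two new bonds share a synchronicity of 0.72 at the transition state. Along the path C2-C3 changes before S9-C6, and the path runs in one stage.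

Which way does charge travel between the partners? Partner B has given up 0.09 e of charge at the transition state, and partner A has taken up 0.09 e of charge at the transition state. The frontier orbitals involved are the HOMO of partner B at -5.8 eV at B3LYP-D3(BJ)/def2-SVP and the LUMO of partner A at -0.7 eV at B3LYP-D3(BJ)/def2-SVP. The gap from the HOMO of partner B to the LUMO of partner A at B3LYP-D3(BJ)/def2-SVP, 5.1 eV, is smaller than the gap from the HOMO of partner A to the LUMO of partner B at B3LYP-D3(BJ)/def2-SVP, 6.1 eV.

That leaves the energies. The level is ωB97M-V/def2-TZVP//B3LYP-D3(BJ)/def2-SVP in the gas phase and the energies are given in electronic energy, unless something else is named; a barrier is counted from the separated molecules. Deforming the molecules to their saddle-point shapes takes an electronic distortion energy of partner A of 12.0 kcal/mol at B3LYP-D3(BJ)/def2-SVP in the gas phase and an electronic distortion energy of partner B of 3.3 kcal/mol at B3LYP-D3(BJ)/def2-SVP in the gas phase. Opposite these stands an electronic interaction energy of -17.9 kcal/mol between the two distorted partners at the transition state at B3LYP-D3(BJ)/def2-SVP in the gas phase. Over the whole step the calculation has a reaction energy of -58.5 kcal/mol in electronic energy between the separate, relaxed molecules of the two sides at ωB97M-V/def2-TZVP//B3LYP-D3(BJ)/def2-SVP in the gas phase. For the climb itself it gives a barrier in electronic energy above the separated molecules at ωB97M-V/def2-TZVP//B3LYP-D3(BJ)/def2-SVP in the gas phase that comes to 4.3 kcal/mol. The blind forecast of 10.0 kcal/mol for the barrier in electronic energy above the separated molecules at ωB97M-V/def2-TZVP//B3LYP-D3(BJ)/def2-SVP in the gas phase was 5.7 kcal/mol too high.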